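How high is the barrier of this step, and what do its changing bonds look like at the transition state: `c1c(C(=O)Cc2oc(=O)c([c:5](c2)[O-:7])C)cccc1.C(=C)[CH2:6][Br:4]>>Cc1c(oc(c[c:5]1[O:7][CH2:6]C=C)CC(=O)c1ccccc1)=O.[Br-:4]`?

On seeing the structures, the forecaster reasoned that O7 would attack C6 from the rear and expel bromide in one concerted step. It reasoned that the negative charge on O7 was spread through the ring into the lactone carbonyl. That spread charge should make O7 much less basic than a simple alkoxide, and it should raise the barrier. The vinyl group beside C6 should lower the barrier through overlap with the partly vacant orbital at C6. A good leaving group in bromide should lower it too, and a primary carbon at C6 should do the same. The forecaster inferred a single figure for the barrier from these opposing effects. It reasoned that the stabilized nucleophile would push the transition state toward a fairly central position. The forecaster expected C6-Br4 to be clearly stretched there and O7-C6 to be well above its final length, and it guessed a figure for each.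

Now look at the drawing itself. The substrate has a ring of six atoms with one ring oxygen. Ring carbon C5 carries O7, which bears the formal negative charge. The allyl bromide has Br4 on its methylene carbon C6.

The change drawn is a substitution of halide by an aryloxide.

As drawn, O7-C6 forms and C6-Br4 breaks.

Take the height of the barrier next.

OrbMol v2 (a neural network potential) supplied geometries and energies.

Values are gas-phase electronic energy, measured from the complex of the two partners, unless said otherwise.

For this step the computation finds a 14.4 kcal/mol barrier. The path was traced from one initial conformer.

The blind forecast of 15.0 kcal/mol for the barrier ended up 0.6 kcal/mol too high.

Your second question concerns the transition state, so let us look at charge and bonding there. Bond orders (Wiberg) and charges are those of GFN2-xTB. The substrate has given up charge at the saddle point, and the allyl bromide has taken up charge at the transition state. The two reacting bonds show a bond order of 0.27 for O7-C6 at the saddle point and a bond order of 0.45 for C6-Br4. On the ring side, the structure shows a bond order of 1.36 for C5-O7.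

That leaves the lengths. For the breaking bond, the computed structures give C6-Br4 at 1.98 Å at the start of the path and C6-Br4 at 2.52 Å at the saddle.

The forecast of 2.35 Å for C6-Br4 came out 0.17 Å too short.

For the forming bond, they give O7-C6 at 1.44 Å in the path's last minimum and O7-C6 at 2.07 Å at the saddle point.

The guess of 2.02 Å for O7-C6 lay 0.05 Å too short. The potential was trained to match ωB97M-V in def2-TZVPD.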